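In `CC(=O)[N-:1]/[N+:8](C)=[N:5]/C(F)F.FC(F)(F)[C:7]#[CH:6]>>CC(=O)[N:1]1[N:8](C)[N:5](C(F)F)[C:7](C(F)(F)F)=[CH:6]1`, two bonds have to be made, N5-C7 and N1-C6, and none is drawn as broken. The step drawn here, read from left to right, is a 1,3-dipolar cycloaddition of an azimine to an alkyne.

The azimine is `CC(=O)[N-:1]/[N+:8](C)=[N:5]/C(F)F`, a chain of three nitrogens running N1, N8, N5. N1 is the end with the formal negative charge, and the carbonyl carbon of an acetyl group is bonded directly to it. N8, the middle atom, has the formal positive charge and a methyl group. N5, the other end, carries a difluoromethyl group and is joined to N8 by a double bond. The alkyne is `FC(F)(F)[C:7]#[CH:6]`, with a triple bond between C6 and C7. C6 is the terminal carbon and bears a hydrogen; C7 bears a trifluoromethyl group.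

The product is `CC(=O)[N:1]1[N:8](C)[N:5](C(F)F)[C:7](C(F)(F)F)=[CH:6]1`, a five-membered ring that runs N1, N8, N5, C7, C6 and back to N1, drawn with no formal charges. In it N5-N8 drops to a single bond, and C7-C6, the triple bond of the alkyne, is drawn as a double bond. Each of the five ring atoms except C6 bears one substituent. The two fluorinated groups stand on neighbouring ring atoms, N5 and C7.

A solvent model enters by single points alone, on the geometries optimised in the gas phase; one level serves throughout, B3LYP-D3(BJ)/def2-SVP, and the energies are electronic; every barrier is taken from the separated molecules. In the gas phase this step's barrier is 3.8 kcal/mol; in a conductor-like polarizable continuum model of acetonitrile it is 5.6 kcal/mol: the change of medium shifts the barrier by +1.8 kcal/mol. Looking at all 406 counted steps of this class, this change of medium moves the barrier by +3.6 kcal/mol in the median; +1.4 kcal/mol to +5.9 kcal/mol covers eight of ten steps; this step belongs to those counted and lies within that span. Where a further step of this class comes in, add 3.6 kcal/mol to its barrier in the gas phase to estimate the one in the conductor-like model of acetonitrile; that estimate has a margin of 2.3 kcal/mol (so far does the span reach from its median); such a margin leaves the continuum model's own error aside; more than half of the median shift is margin here (2.3 kcal/mol of 3.6 kcal/mol): the direction carries to a further step, the size much less so. With this step's own numbers the rule reads 3.8 kcal/mol plus 3.6 kcal/mol, or 7.4 kcal/mol, beside 5.6 kcal/mol computed in the conductor-like model of acetonitrile, a distance of 1.8 kcal/mol, inside the margin; with nothing added the gap would be the same, 1.8 kcal/mol. With the geometries unchanged, a better level, ωB97M-V/def2-TZVP, gives this step a gas-phase barrier of 10.8 kcal/mol.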